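`C[CH:5](O)/[CH:6]=[N:8]\[CH2:7]N`

The bonds to be made and broken, among the named atoms C5, C6, C7 and H7, are read from the reaction as drawn: `C[CH:5](O)/[CH:6]=[N:8]\[CH2:7]N>>C[CH2:5]O.N[CH:7]=[N+:8]=[CH-:6]`. Steps of two public data sets, computed anew, with the same pattern of forming, breaking and order-changing bonds between the same elements make up its class. The reactant is a single open-chain molecule, an imine, and no second reagent takes part. Its chain runs from a methyl group through C5, C6 and N8 to C7, and an amino group ends it. C5 is a saturated carbon carrying the methyl group, a hydroxyl group, one hydrogen and C6. C6 carries one hydrogen and is joined to N8 by the imine double bond. N8 is joined to C7 by a single bond. C7 is a saturated carbon carrying the amino group and two hydrogens, one of which is the named H7. One bond forms: C5-H7. Two bonds break: C5-C6 and C7-H7. C7-N8 rises to a double bond. H7 thus passes from C7 to C5 in the same step, and the one molecule comes apart into two. The hydroxyl group, the methyl group and the amino group stay as drawn on both sides. One product is ethanol, `C[CH2:5]O`, in which C5 now bears the former H7 in the place of C6. The other is `[CH-:6]=[N+:8]=[CH:7]N`, a neutral chain with two double bonds meeting at N8, which bears a formal positive charge; C6 bears a formal negative charge and its one hydrogen, and C7 bears the amino group and one hydrogen. Both barriers are electronic energies in the gas phase, counted from the minimum at the reactant end of the path, on geometries from B3LYP-D3(BJ)/def2-SVP. At M06-2X/def2-TZVP this step's barrier is 91.5 kcal/mol, at ωB97M-V/def2-TZVP 90.9 kcal/mol: a move by -0.6 kcal/mol. Eight of ten of the 79 steps of its class computed alike show a move between -0.1 kcal/mol and +0.8 kcal/mol, with a median of +0.4 kcal/mol: this step lies under the lower end of that span. Between M06-2X/def2-TZVP and ωB97M-V/def2-TZVP the class's median move is small, +0.4 kcal/mol: on a next step of this class computed alike it is the allowance that counts: 0.5 kcal/mol around the barrier at M06-2X/def2-TZVP with the median added, as in eight of ten or more of these steps. For this step the sum is 91.9 kcal/mol and the barrier at ωB97M-V/def2-TZVP 90.9 kcal/mol: 1.0 kcal/mol apart, outside the allowance; with nothing added the two barriers lie 0.6 kcal/mol apart; this step is one of the 79 steps counted.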